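Which bonds change in the step `C[S:5]C.Fc1ccc([C:4](=[O:7])[O:2][OH:8])cc1>>C[S:5](C)=[O:8].Fc1ccc([C:4]([OH:7])=[O:2])cc1`, and what does the calculation give for its barrier? The step drawn here, read from left to right, is an oxidation of a sulfide or thiophene at sulfur by a peracid. The bonds to be made are S5-O8 and H8-O7, and the bonds to be broken are O8-H8 and O8-O2. Two further bonds change their order: O2-C4 rises to a double bond and C4-O7 drops to a single bond. The sulfide `C[S:5]C` is dimethyl sulfide: S5 carries two methyl groups, one single bond to each, and no oxygen. The peracid `[O:7]=[C:4]([O:2][OH:8])c1ccc(F)cc1` has a benzene ring of six carbons, with fluorine on one ring carbon and the peroxy acid group on the ring carbon para to it. In that group, C4 is bonded to the ring, carries O7 by a double bond and carries O2 by a single bond. O2 is joined to O8, and O8 carries H8. O8 is the oxygen that passes to the sulfur: it parts from O2 and from H8 and ends bonded to S5 alone. H8 ends on O7, within the same molecule. No bond of the methyl groups, the benzene ring or the fluorine is among those that change. New in the products are the sulfoxide `C[S:5](C)=[O:8]`, in which S5 bears O8 by a double bond as drawn, and the carboxylic acid `[O:2]=[C:4]([OH:7])c1ccc(F)cc1`, in which C4 bears O2 by a double bond and O7 carries the former H8.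
Electronic energies in the gas phase, barriers from the separated molecules; both levels on geometries from B3LYP-D3(BJ)/def2-SVP. 6.6 kcal/mol at B3LYP/def2-SVP, 3.4 kcal/mol at B3LYP-D3(BJ)/def2-SVP: this step's barrier moves by -3.2 kcal/mol between the two. The 68 steps of its class computed alike show -3.8 kcal/mol in the median for that change, eight of ten between -5.6 kcal/mol and -3.2 kcal/mol: this step lies at the upper edge of that span. For a next step of this class computed alike: add the class's median to the barrier at B3LYP/def2-SVP and allow for 1.8 kcal/mol: in eight of ten or more of these steps the sum lay that near the barrier at B3LYP-D3(BJ)/def2-SVP. For this step too the sum came within the allowance: 2.8 kcal/mol, 0.6 kcal/mol from its barrier at B3LYP-D3(BJ)/def2-SVP; with nothing added the two barriers lie 3.2 kcal/mol apart; this step is itself among the 68 steps counted.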